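The drawing settles the groups first: `C=C/[CH:3]=[N+:6](\C)[CH2-:5].CO[C:1]#[CH:2]>>C=C[C@@H:3]1[N:6](C)[CH2:5][C:1](OC)=[CH:2]1`. C5 is a bare methylene end, C3 carries the vinyl group, and C2 carries hydrogen. C1 carries the methoxy group. The second member, `C=C/[CH:3]=[N+:6](\C)[CH2-:5].CC(C)[C:1]#[CH:2]>>C=C[C@@H:3]1[N:6](C)[CH2:5][C:1](C(C)C)=[CH:2]1`, has isopropyl in that position. C5-C1 and C3-C2 form, and the product ring holds five atoms. C1 gains a bond, and the varied group sits directly on it.

What might the structures alone suggest about the barriers? The forecaster reasoned that an alkyl group on the alkyne would give only a mild donation. The forecaster thought the branched isopropyl group on C1 would get in the way of C5. The forecaster argued that the methoxy group would polarize the triple bond and leave C1 electron-poor and C2 electron-rich. That polarity should pair nucleophilic C5 with C1 and C3 with C2. The forecaster assumed that the small methoxy group would carry no penalty of position. The forecaster judged that a strong donor should also mildly deactivate the alkyne toward a nucleophilic partner. The forecaster concluded that the methoxy member should have the lower barrier by a definite margin.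

For the calculation, unless something else is named, an energy here is an electronic energy at ωB97M-V/def2-TZVP on geometries from B3LYP-D3(BJ)/def2-SVP in the gas phase and a barrier is counted from the separated molecules. Now the order of the two members. The blind forecast that the methoxy member would have the lower barrier holds: the barrier in electronic energy above the separated molecules at ωB97M-V/def2-TZVP//B3LYP-D3(BJ)/def2-SVP in the gas phase for the isopropyl member, 1.0 kcal/mol, is higher than that for the methoxy member, -0.5 kcal/mol. How far apart do they stand? The barrier in electronic energy above the separated molecules at ωB97M-V/def2-TZVP//B3LYP-D3(BJ)/def2-SVP in the gas phase of the isopropyl member lies 1.5 kcal/mol above that of the methoxy member. The blind forecast of 2.0 kcal/mol for the gap by which the methoxy member would lie below the other, both barriers taken in electronic energy above the separated molecules at ωB97M-V/def2-TZVP//B3LYP-D3(BJ)/def2-SVP in the gas phase, came out 0.5 kcal/mol too large, which counts as a hit. The same geometries also carry a second set of energies: the barrier in electronic energy above the separated molecules at B3LYP-D3(BJ)/def2-SVP in the gas phase for the methoxy member, -2.1 kcal/mol, is lower than that for the isopropyl member, -0.8 kcal/mol.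

What has to be known next is what each transition state looks like. By bond order is meant the Wiberg bond order in the IAO basis, by charge the IAO charge, at B3LYP-D3(BJ)/def2-SVP. Where on the path does it stand? The transition state is early in both members. How far have the new bonds come? The two forming bonds have made 16% of their change in bond order on average at the transition state of the methoxy member, and the two forming bonds have made 21% of their change in bond order on average at the transition state of the isopropyl member. How evenly do they change? C5-C1 and C3-C2 are about equally far along at the transition state of the isopropyl member. A single measure covers both members: the synchronicity at the transition state of the methoxy member, 0.80, is smaller than that at the transition state of the isopropyl member, 0.93. Where does the step end? The reaction energy in electronic energy between the separate, relaxed molecules of the two sides at ωB97M-V/def2-TZVP//B3LYP-D3(BJ)/def2-SVP in the gas phase for the methoxy member, -94.4 kcal/mol, is lower than that for the isopropyl member, -82.5 kcal/mol.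

Charge remains to be checked, beginning with the reacting carbons of the partner that stays unchanged. The two members are about the same in the charge on C3 and the charge on C5, all at the transition state. Now C1, the atom that bears the group. The charge on C1 at the transition state of the isopropyl member, -0.07 e, is more negative than that at the transition state of the methoxy member, 0.12 e. Next to it stands C2. The charge on C2 at the transition state of the methoxy member, -0.37 e, is more negative than that at the transition state of the isopropyl member, -0.27 e. Does the charge on C2 at the transition state go along with the barrier here? In this pair the lower barrier in electronic energy above the separated molecules at ωB97M-V/def2-TZVP//B3LYP-D3(BJ)/def2-SVP in the gas phase goes with the more negative charge on C2 at the transition state.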